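`[CH3:9][OH:3].COC[C:8](CC(C)C)=[O:5]>>[CH2:9]=[O:3].COC[C@H:8](CC(C)C)[OH:5]`

`[CH3:9][OH:3].COC[C:8](c1ccc(C(F)(F)F)cc1)=[O:5]>>[CH2:9]=[O:3].COC[C@@H:8](c1ccc(C(F)(F)F)cc1)[OH:5]`

As drawn, from left to right, either reaction is an uncatalysed transfer of two hydrogens from an alcohol to a carbonyl group.

The alcohol is the same in the isobutyl member and the 4-(trifluoromethyl)phenyl member: methanol, with H9 on its carbon C9 and H3 on its oxygen O3. The working end of the ketone is the same too: the carbonyl carbon C8, double-bonded to O5, with a methoxymethyl group on C8.

Two bonds form in both members, H9-C8 and H3-O5. Two bonds break, H9-C9 and O3-H3. C9-O3 rises to a double bond, and C8-O5 drops to a single bond.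

The one thing changed is the second carbon group on C8. In the isobutyl member it is an isobutyl group, a chain joined to C8 through its methylene carbon and branching at the next carbon into two methyl groups. In the 4-(trifluoromethyl)phenyl member it is a benzene ring joined directly to C8, with the trifluoromethyl group on the ring carbon opposite that link. Either way, the varied group sits on C8 itself, an atom that gains a bond to hydrogen.

Each member gives formaldehyde from the methanol. The ketone ends up as a secondary alcohol, with C8 holding the former H9, a hydroxyl group made of O5 and the former H3, the methoxymethyl group and the varied group.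

A gap is called only where it is larger than 1.0 kcal/mol; a barrier means, for both members, the height above the separated molecules; the geometries come from B3LYP-D3(BJ)/def2-SVP for both levels; the numbers compared are electronic energies in the gas phase.

The isobutyl member comes to a barrier of 22.3 kcal/mol at B3LYP-D3(BJ)/def2-SVP, the 4-(trifluoromethyl)phenyl member to one of 23.6 kcal/mol, a gap of 1.3 kcal/mol with the isobutyl member as the lower.

At B3LYP-D3(BJ)/def2-TZVP, the isobutyl member has a barrier of 27.7 kcal/mol and the 4-(trifluoromethyl)phenyl member one of 28.6 kcal/mol; at 0.9 kcal/mol apart the two are too close to call.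

Going from B3LYP-D3(BJ)/def2-SVP to B3LYP-D3(BJ)/def2-TZVP, the barrier of the isobutyl member moves by +5.4 kcal/mol, that of the 4-(trifluoromethyl)phenyl member by +5.0 kcal/mol; taken as the 4-(trifluoromethyl)phenyl member's barrier less the isobutyl member's, the gap is +1.3 kcal/mol at B3LYP-D3(BJ)/def2-SVP and +0.9 kcal/mol at B3LYP-D3(BJ)/def2-TZVP, a move of 0.4 kcal/mol.

With 250 pairs of 226 reactions of this class counted, a barrier's move has a median size of 5.5 kcal/mol, a gap's move one of 0.4 kcal/mol, and eight of ten gaps move by no more than 0.8 kcal/mol; where the gap is called at B3LYP-D3(BJ)/def2-SVP, in 136 pairs, the order holds at B3LYP-D3(BJ)/def2-TZVP in 104, turns in none and is too close to call in 32; the count holds this pair too.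

Turning to a further pair of the class, the estimate of the gap at B3LYP-D3(BJ)/def2-TZVP is the gap at B3LYP-D3(BJ)/def2-SVP, to within 0.8 kcal/mol in eight cases of ten; a single barrier is another matter: its median move, 5.5 kcal/mol, is at least twice the gap's, 0.4 kcal/mol; what is counted is how the change of level carries through a pair, not the error of either level.

This pair's gap moves by 0.4 kcal/mol, within the 0.8 kcal/mol that eight of ten keep; the isobutyl member has the lower barrier at B3LYP-D3(BJ)/def2-SVP; at B3LYP-D3(BJ)/def2-TZVP the two are too close to call.

How often such an estimate holds was counted on some computed cases of the class; for further cases it may hold less often.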